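The forecaster could see the structures, the bonds that change, the level and the medium, and it could see no number of the calculation. The reaction as drawn is `C=C[C:4]#[N+:3][O-:6].C1CC1[C:5]#[CH:9]>>C=C[c:4]1[n:3][o:6][cH:9][c:5]1C1CC1`. As drawn, from left to right, this step is a 1,3-dipolar cycloaddition of a nitrile oxide to an alkyne. Partner A is `C=C[C:4]#[N+:3][O-:6]`, which bears N3, C4 and O6, and partner B is `[CH:9]#[C:5]C1CC1`, which bears C5 and C9.

The drawing alone tells a good deal. In partner A, a vinyl group stands on C4, C4 is triple-bonded to N3, and N3 carries a formal positive charge and is bonded to O6, which carries a formal negative charge. In partner B, a cyclopropyl group stands on C5, and C5 is triple-bonded to C9, the terminal carbon with its hydrogen. Two bonds form, C4-C5 and O6-C9, and they close a ring of five atoms: C4, N3, O6, C9 and C5. In the product the vinyl group remains on C4 and the cyclopropyl group remains on C5.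

From these structures the forecaster pictured C4-C5 as somewhat shorter than O6-C9 at the transition state. It reasoned that C4 was the more reactive end of the dipole, and it thought C9 the most open partner for O6. For the barrier, the forecaster reasoned that a triple bond would have to distort more than a double bond. The vinyl conjugation on the dipole should cost a little extra, and the cyclopropyl group should offer mild acceleration. The forecaster expected the transition state to lie early, with both forming bonds still long and the new ring far from assembled, and it reasoned that a strongly energy-releasing ring closure would go with that position.

The optimised saddle point has a C4-C5 distance of 2.23 Å at the transition state. The forecast of 2.22 Å for C4-C5 proved 0.01 Å too short, which counts as a hit. For the carbon-oxygen bond, the same structure has an O6-C9 distance of 2.30 Å. The forecast of 2.42 Å for O6-C9 proved 0.12 Å too long, which counts as a hit. The path ends with a C4-C5 distance of 1.44 Å at the product end of the path and an O6-C9 distance of 1.34 Å.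

How far have the bonds come at the saddle point? By bond order is meant the Wiberg bond order in the IAO basis, by charge the IAO charge, at B3LYP-D3(BJ)/def2-SVP. The computed structure carries a C4-C5 bond order of 0.27 at the transition state and an O6-C9 bond order of 0.22. Among the bonds already present in the reactants, there are an N3-O6 bond order of 1.43, a C4-N3 bond order of 2.06 and a C5-C9 bond order of 2.57. C4-C5 has covered 22% of the way to its product bond order, and O6-C9 has covered 18% of the way to its product bond order. The two forming bonds have made 20% of their change in bond order on average. The blind forecast that the transition state would be early holds: the transition state is early.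

The energies come next. Unless something else is named, barriers are counted from the separated molecules and given in electronic energy, in the gas phase, at ωB97M-V/def2-TZVP//B3LYP-D3(BJ)/def2-SVP. Each partner pays for the shape it takes at the saddle point, and the electronic distortion energy of partner B at B3LYP-D3(BJ)/def2-SVP in the gas phase, 7.2 kcal/mol, is smaller than that of partner A, 19.0 kcal/mol. Opposite these two costs stands an electronic interaction energy of -13.2 kcal/mol between the two distorted partners at the transition state at B3LYP-D3(BJ)/def2-SVP in the gas phase. Turning to the frontier orbitals of the two partners, the gap from the HOMO of partner B to the LUMO of partner A at B3LYP-D3(BJ)/def2-SVP, 5.3 eV, is smaller than the gap from the HOMO of partner A to the LUMO of partner B at B3LYP-D3(BJ)/def2-SVP, 7.6 eV. For the step as a whole, the calculation arrives at a reaction energy of -82.5 kcal/mol at ωB97M-V/def2-TZVP//B3LYP-D3(BJ)/def2-SVP in the gas phase, in electronic energy, between the separate, relaxed molecules of the two sides.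

The height of the barrier remains. Level after level on the same structures (the saddle point and the minima on both sides, from B3LYP-D3(BJ)/def2-SVP), the barrier in electronic energy above the separated molecules in the gas phase reads 12.9 kcal/mol at B3LYP-D3(BJ)/def2-SVP, 11.2 kcal/mol at B3LYP-D3(BJ)/6-31G(d), 18.7 kcal/mol at M06-2X/6-311+G(d,p), 19.3 kcal/mol at ωB97X-D/def2-TZVP and 17.2 kcal/mol at ωB97M-V/def2-TZVP. The blind forecast of 11.0 kcal/mol for the barrier in electronic energy above the separated molecules at ωB97M-V/def2-TZVP//B3LYP-D3(BJ)/def2-SVP in the gas phase proved 6.2 kcal/mol too low.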